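`C[CH:6]=[N+:9]=[N-:4].CC[C:5]#[C:3]C(=O)OC`

The ring in which the bonds change has five reacting atoms at the saddle point, C6, N9, N4, C5 and C3, and they come from two molecules: `C[CH:6]=[N+:9]=[N-:4].CC[C:5]#[C:3]C(=O)OC>>CC[C:5]1=[C:3](C(=O)OC)[C@@H:6](C)[N:9]=[N:4]1`.

Which molecules bring these atoms? One is the diazo compound `C[CH:6]=[N+:9]=[N-:4]`. Its C6 carries a methyl group and one hydrogen and is joined by a double bond to N9, which bears the formal positive charge. N4, at the end of the chain, bears the formal negative charge. The other is the alkyne `CC[C:5]#[C:3]C(=O)OC`. Its C5 carries an ethyl group, its C3 carries the methyl ester group, and C3-C5 is the triple bond between them.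

Which atoms meet? The product `CC[C:5]1=[C:3](C(=O)OC)[C@@H:6](C)[N:9]=[N:4]1` answers this from its connectivity: C6 is bonded to C3, and N4 is bonded to C5. The carbon end of the diazo chain thus meets the alkyne carbon with the ester group, and the terminal nitrogen meets the alkyne carbon with the ethyl group. C6-C3 forms and N4-C5 forms in the same step.

What becomes of the bonds already there? C6-N9 drops to a single bond. C3-C5 drops to a double bond, and it keeps the ester group on C3 and the ethyl group on C5. N9-N4 is drawn as a double bond on both sides of the arrow. C6 ends up with four single bonds, to its hydrogen, its methyl group, C3 and N9, and it is drawn as a stereocentre.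

What does the product look like as a whole? Its ring holds three carbons and two nitrogens, and neither nitrogen bears a formal charge. Every atom of both molecules stays in it.

Energies are electronic, at B3LYP-D3(BJ)/def2-SVP; the barrier is counted from the complex of the two partners; each number in a solvent rests on single points at the gas-phase geometries and is set against the gas phase; 0.5 kcal/mol or less counts as about the same. The calculation finds a barrier of 13.1 kcal/mol in the gas phase for this step. The conductor-like model raises the barrier by 0.5 kcal/mol in acetonitrile and raises it by 0.3 kcal/mol in toluene: both count as about the same as in the gas phase. SMD raises the barrier by 0.7 kcal/mol in acetonitrile and raises it by 0.5 kcal/mol in toluene: the second counts as about the same as in the gas phase. The conductor-like model and SMD lie within 0.5 kcal/mol of each other in the barrier, for each solvent.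

Charges are IAO charges. The labelled atoms are the diazo carbon C6, the nitrogens N9 and N4, and the alkyne carbons C3 and C5; at them C6-C3 and N4-C5 form, C6-N9 drops to a single bond, and C3-C5 drops to a double bond. At the transition state the labelled atoms bear 0.22 e less charge, signs aside, than at the reactant end of the path. Of every 100 steps computed alike whose labelled atoms bear over 0.10 e less charge, signs aside, at the transition state, acetonitrile in the conductor-like model lowers the barrier in 31, leaves it about the same in 37 and raises it in 32: this step is one of the 37 with about the same barrier; in SMD acetonitrile raises this step's barrier.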